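`CN=[C:6]=[N:5]C1CCC1.C[C:3](=[O:8])[OH:7]`

Notes on this step, for later. C6 is the central carbon of the cumulated unit: N5 on one side, carrying the cyclobutyl ring, and a nitrogen carrying a methyl group on the other. In the acid, C3 carries a methyl group and two oxygens: O8 is the doubly bonded one, and O7 is the one with H7. As drawn: `CN=[C:6]=[N:5]C1CCC1.C[C:3](=[O:8])[OH:7]>>C/N=[C:6](/[NH:5]C1CCC1)[O:8][C:3](C)=[O:7]`. As drawn, from left to right, this step is an addition of a carboxylic acid to a carbodiimide over a ring of six, giving the O-acylisourea.

Reading the drawing: N5-H7 forms, C6-O8 forms and O7-H7 breaks. C3-O7 rises to a double bond. O8-C3 drops to a single bond, and N5-C6 drops to a single bond.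

The forecaster pictured H7 going over from O7 to N5 with O8 swinging onto C6 in the same motion. It reasoned that proton transfer to N5 would make C6 a stronger electrophile, and that bonding of O8 to C6 would make O7 release its hydrogen more willingly. The forecaster expected one continuous motion over a single saddle, with no intermediate along the way. The forecaster expected the N5-H7 change to run ahead of C6-O8 because the proton had the shortest distance to travel. It judged that the saddle should lie centrally on the path. The forecaster also guessed a height for the barrier of this cyclic arrangement.

For the path, energies are given in electronic energy at B3LYP-D3(BJ)/def2-SVP in the gas phase, unless something else is named, and a barrier is counted from the complex of the two partners. Bond orders are Wiberg bond orders in the IAO basis. Watch N5-H7, C6-O8 and O7-H7: at 2% of the stretch of the path in which the bonds change the electronic energy at B3LYP-D3(BJ)/def2-SVP in the gas phase is 4.8 kcal/mol above the complex of the two partners, with N5-H7 at 1.64 Å (bond order 0.18), C6-O8 at 2.46 Å (0.03), O7-H7 at 1.01 Å (0.67).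

Where does the transition state lie? The transition state lies at 36% of the stretch of the path in which the bonds change. The calculation puts the climb at a 17.0 kcal/mol barrier in electronic energy above the complex of the two partners at ωB97M-V/def2-TZVP//B3LYP-D3(BJ)/def2-SVP in the gas phase. The path's own figure is a 15.5 kcal/mol barrier in electronic energy above the complex of the two partners at B3LYP-D3(BJ)/def2-SVP in the gas phase. The blind forecast of 17.0 kcal/mol for the barrier in electronic energy above the complex of the two partners at B3LYP-D3(BJ)/def2-SVP in the gas phase came out 1.5 kcal/mol too high, which counts as a hit. As to where that saddle sits, the blind forecast that the transition state would be central holds: judged by how far the bond changes have come at the transition state, 50% on average (under 40% early, over 60% late), the transition state is central; the per cent of the stretch says where it lies on the way, which is another measure.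

How do the bonds stand at the transition state? At the transition state, N5-H7 is further along than C6-O8, and O7-H7 is further along than C6-O8 at the transition state.

Do the bonds change together or one after the other? N5-H7 is half changed at 33% of the stretch of the path in which the bonds change, and C6-O8 is half changed at 53% of that stretch. Along the path O7-H7 and N5-H7 change together. Along the path O7-H7 changes before C6-O8. For the sequence of the two new bonds, the blind forecast that N5-H7 would change before C6-O8 along the path holds: along the path C6-O8 lags behind N5-H7. The forecast that the path would run in one stage holds: the path runs in one stage.

Beyond the transition state, C6-O8 and O7-H7 are the bonds to read: at 98% of the stretch of the path in which the bonds change the electronic energy at B3LYP-D3(BJ)/def2-SVP in the gas phase is 0.5 kcal/mol above the complex of the two partners, with N5-H7 at 1.02 Å (bond order 0.81), C6-O8 at 1.45 Å (0.86), O7-H7 at 1.72 Å (0.08). The point at 98% of that stretch is not the path's end: its energy stands 6.0 kcal/mol above the minimum at the product end of the path. The step has a -5.5 kcal/mol reaction energy in electronic energy between the minima at the two ends of the path at B3LYP-D3(BJ)/def2-SVP in the gas phase.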